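A: Take `[cH:4]1[cH:8][c:5](N2C([C@@H]3ON([C@H](c4ccccc4O)[C@@H]3C2=O)c2ccccc2)=O)ccc1C.[CH3:1]>>c1cc(c([C@@H]2[C@H]3[C@@H](ON2c2ccccc2)C(=O)N(C3=O)[C:5]2C=CC(=[CH:4][C@@H:8]2[CH3:1])C)cc1)O`. The forecaster thought at once of a poorly stabilized methyl radical attacking a ring carbon.

B: What does the drawing itself offer?

A: What happens here is an addition of a small carbon radical to a carbon of a six-membered aromatic ring. C8 carries hydrogen and stands next to C5, which bears the nitrogen of the imide ring. C8-C1 forms there. In the product C8-C5 turns into a single bond, and so does C4-C8.

B: How would the forecaster weigh the energy of that?

A: The forecaster reasoned that a strong new carbon-carbon bond would make the step exothermic, and it concluded that the transition state should be early. The forming bond should therefore be long.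

B: What about the nitrogen on C5?

A: The forecaster expected much of the developing spin on C5. It thought the two carbonyl groups would tie up the nitrogen lone pair, so that the nitrogen should give only slight stabilization.

B: And attack right beside that substituent?

A: That should cost a small penalty that the long forming bond would soften. The forecaster judged that the ring methyl group would neither assist nor hinder the addition strongly. It reasoned that the large substrate would attract the incoming radical a little, and it thought this would ease the barrier slightly. The forecaster concluded with one number for the barrier and one for C8-C1.

B: What does the calculation rest on?

A: The source of energies and structures is a neural network potential named OrbMol v2. The zero is the separate molecules, with gas-phase electronic energy.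

B: How high is the climb?

A: The computation returns a 10.1 kcal/mol barrier. The blind guess of 8.0 kcal/mol for the barrier was 2.1 kcal/mol too low. The path was traced from a single starting conformer.

B: And the energy of the whole step?

A: Next comes a reaction energy of -14.1 kcal/mol between the isolated, relaxed molecules of both sides.

B: What do the ring bonds at C8 do?

A: The ring shows C8-C5 measuring 1.39 Å at the start of the path, C8-C5 measuring 1.41 Å in the transition structure and C8-C5 measuring 1.50 Å at the end of the path. On the other side of C8 it has C4-C8 at 1.39 Å at the reactant end, C4-C8 measuring 1.42 Å in the transition state and C4-C8 measuring 1.50 Å at the end of the path.

B: And the new bond?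

A: It appears with C8-C1 measuring 1.55 Å at the product end of the path and C8-C1 measuring 2.18 Å at the saddle. The forecast of 2.27 Å for C8-C1 ended up 0.09 Å too long. The potential approximates ωB97M-V with def2-TZVPD. The energy of the separated reactants was raised by four tenths of a kcal/mol, to match DFT on like steps.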